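A forecaster facing this step could see the drawn structures, the bonds that change and the conditions of the calculation; it could see no computed number. The step is drawn as `CC[N+:5](=[CH2:4])[O-:6].C[C:1]#[C:8]CC#N>>CC[N:5]1[CH2:4][C:1](C)=[C:8](CC#N)[O:6]1`. The step drawn here, read from left to right, is a 1,3-dipolar cycloaddition of a nitrone to an alkyne. Partner A is `[CH2:4]=[N+:5]([O-:6])CC`, which bears C4, N5 and O6, and partner B is `C[C:1]#[C:8]CC#N`, which bears C1 and C8.

In partner A, C4 is a methylene end, doubly bonded to N5. N5 carries an ethyl group and a formal positive charge, and O6, singly bonded to N5, carries a formal negative charge. In partner B, C1 and C8 are joined by a triple bond; C1 bears a methyl group and C8 a cyanomethyl group. Two bonds form, C4-C1 and O6-C8, and a ring of five atoms closes through N5, C4, C1, C8 and O6. C4-N5 drops to a single bond, and the product keeps C1 and C8 joined by a double bond.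

The forecaster judged the methyl group to be a mild donor and the cyanomethyl group a modest inductive acceptor. It concluded that the alkyne was weakly polarised and essentially unactivated. The forecaster reasoned that the barrier would be governed by the cost of distorting the linear triple bond and bending partner A. It assumed a large entropic penalty for bringing two molecules together, and it expected that penalty to come on top of the electronic barrier. From these two terms the forecaster inferred a single figure for the free-energy barrier.

For the lengths, the forecaster pictured C4 as an unsubstituted and open terminus. It expected the weak acceptor on C8 to make C1 the slightly more electrophilic alkyne carbon. The forecaster therefore expected C4-C1 to be the shorter distance, and it expected O6-C8 to be somewhat longer. The forecaster judged the reaction to be exergonic but not strongly so. It expected bond formation to stand midway between van der Waals contact and the final bond lengths. A central transition state was what the forecaster concluded from this.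

Now the calculation. The level is ωB97M-V/def2-TZVP//B3LYP-D3(BJ)/def2-SVP in the gas phase, the energies are given in free energy (low modes after Grimme, 1 atm) and a barrier is counted from the separated molecules, unless something else is named. Along the computed path, the path runs in one stage, and the saddle point has a single imaginary frequency of 413i cm-1. For the step as a whole the calculation gives a reaction energy of -33.1 kcal/mol at ωB97M-V/def2-TZVP//B3LYP-D3(BJ)/def2-SVP in the gas phase, in free energy (low modes after Grimme, 1 atm), between the separate, relaxed molecules of the two sides. At this level the reaction is more strongly exergonic than the forecaster expected. Two orbital pairings link the partners, and the gap from the HOMO of partner B to the LUMO of partner A at B3LYP-D3(BJ)/def2-SVP, 6.8 eV, is larger than the gap from the HOMO of partner A to the LUMO of partner B at B3LYP-D3(BJ)/def2-SVP, 6.5 eV.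

How high is the climb to the saddle point? Bringing each partner into its shape there has a price: the electronic distortion energy of partner A at B3LYP-D3(BJ)/def2-SVP in the gas phase, 12.7 kcal/mol, and that of partner B, 12.4 kcal/mol, are about the same. Against that price stands an electronic interaction energy of -17.6 kcal/mol between the two distorted partners at the transition state at B3LYP-D3(BJ)/def2-SVP in the gas phase. The 12.7 kcal/mol of electronic energy to distort partner A, the 12.4 kcal/mol of electronic energy to distort partner B and the electronic interaction energy of -17.6 kcal/mol between them add up to the barrier of 7.5 kcal/mol in electronic energy above the separated molecules at B3LYP-D3(BJ)/def2-SVP in the gas phase. In free energy, the calculation then arrives at a 28.3 kcal/mol barrier at ωB97M-V/def2-TZVP//B3LYP-D3(BJ)/def2-SVP in the gas phase, in free energy (low modes after Grimme, 1 atm), above the separated molecules. The blind forecast of 28.0 kcal/mol for the barrier in free energy (low modes after Grimme, 1 atm) above the separated molecules at ωB97M-V/def2-TZVP//B3LYP-D3(BJ)/def2-SVP in the gas phase lies 0.3 kcal/mol under the calculated value and counts as a hit.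

The geometry of the saddle point comes next, one new bond at a time. The optimised structure has a C4-C1 distance of 2.18 Å at the transition state, on the way to a C4-C1 distance of 1.51 Å at the product end of the path. The blind forecast of 2.20 Å for C4-C1 at the transition state is 0.02 Å longer than the calculated value and counts as a hit. The carbon-oxygen bond in the making stands at an O6-C8 distance of 2.09 Å, on the way to an O6-C8 distance of 1.36 Å at the product end of the path. The blind forecast of 2.35 Å for O6-C8 at the transition state is 0.26 Å longer than the calculated value. The forecast that C4-C1 would be the shorter of the two distances does not hold.

Distances alone leave open how much bonding has developed. The charges are IAO charges and the bond orders are of Wiberg's kind, in the IAO basis, at B3LYP-D3(BJ)/def2-SVP. Between the partners, partner A has given up 0.04 e of charge at the transition state, and partner B has taken up 0.04 e of charge at the transition state. In the motion that carries the system across the saddle point, C4-C1 makes up 64% of the stretching of the two forming bonds in the imaginary mode, and O6-C8 makes up 36% of the stretching of the two forming bonds in the imaginary mode. Within the old framework the saddle point has a bond order of 1.40 for C4-N5 at the transition state, a bond order of 2.41 for C1-C8 and a bond order of 1.23 for N5-O6. For the new bonds, the bond order of C4-C1 at the transition state, 0.35, and that of O6-C8, 0.31, are about the same. Measured against the product, C4-C1 has covered 35% of the way to its product bond order at the transition state, and O6-C8 has covered 30% of the way to its product bond order. The two forming bonds have made 33% of their change in bond order on average. As to the place of the saddle point on the path, the blind forecast that the transition state would be central does not hold: this is an early transition state.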